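What does the barrier of the step `[CH-:9]=[NH2+:3].CNC(C)/C=[CH:5]/C>>CNC(C)/C=[C:5](/C)[CH2:9][NH2:3]` come to at each level of theory applied to its saddle point?

C9-H5 and C9-C5 have to form, and C5-H5 has to break. C9-N3 drops to a single bond in the same step. As drawn, C9 carries one hydrogen and a formal negative charge, N3 carries two hydrogens and a formal positive charge, and a double bond joins the two atoms. In the other reactant, C5 bears a methyl group and H5 and stands in a carbon-carbon double bond. The far carbon of that double bond is attached to the carbon that holds a methyl group and the methylamino group. In the product, C5 keeps its double bond and its methyl group, while the former H5 now sits on C9, and C9 is bonded to C5 and N3. C9 has thus entered the bond between C5 and the former H5. At the saddle point, three of the four named atoms, C9, C5 and H5, form a ring, and C9-N3 lies outside it.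

The saddle point and the minima on both sides were optimised at B3LYP-D3(BJ)/def2-SVP. Every other level is a single point on those geometries. Two questions are open. What does the dispersion term do to the barrier, and what does each further level do to it? For all that follows, the level is B3LYP-D3(BJ)/def2-SVP in the gas phase and the energies are given in electronic energy, unless something else is named; a barrier is counted from the separated molecules.

Take the dispersion term first: at B3LYP-D3(BJ)/def2-SVP, in electronic energy, the D3(BJ) dispersion term lowers the barrier, counted from the separated molecules, by 4.9 kcal/mol. Two further levels remain. Going from B3LYP-D3(BJ)/def2-SVP to M06-2X/def2-TZVP//B3LYP-D3(BJ)/def2-SVP, in electronic energy in the gas phase, raises the barrier, counted from the separated molecules, by 6.9 kcal/mol. For the remaining one, going from B3LYP-D3(BJ)/def2-SVP to ωB97M-V/def2-TZVP//B3LYP-D3(BJ)/def2-SVP, in electronic energy in the gas phase, raises the barrier, counted from the separated molecules, by 8.1 kcal/mol.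

Now the barriers themselves, in the same order. The step has a barrier of 25.5 kcal/mol in electronic energy above the separated molecules at B3LYP/def2-SVP//B3LYP-D3(BJ)/def2-SVP in the gas phase. Beside it stands a barrier of 20.7 kcal/mol in electronic energy above the separated molecules at B3LYP-D3(BJ)/def2-SVP in the gas phase. Next comes a barrier of 27.5 kcal/mol in electronic energy above the separated molecules at M06-2X/def2-TZVP//B3LYP-D3(BJ)/def2-SVP in the gas phase. The remaining level gives a barrier of 28.8 kcal/mol in electronic energy above the separated molecules at ωB97M-V/def2-TZVP//B3LYP-D3(BJ)/def2-SVP in the gas phase.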